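`CC(C)/[CH:2]=[S+:6]/[O-:9].O=C[CH:8]=[CH2:3]>>CC(C)[C@@H:2]1[S:6][O:9][C@H:8](C=O)[CH2:3]1`

`CC(C)/[CH:2]=[S+:6]/[O-:9].C[CH:8]=[CH2:3]>>CC(C)[C@H:2]1[S:6][O:9][C@@H:8](C)[CH2:3]1`

The pair shown is made of two reactions of a single class: from left to right as drawn, a 1,3-dipolar cycloaddition of a sulfine (a thiocarbonyl oxide) to an alkene each time.

The formyl member and the methyl member have the same sulfine on the left-hand side: S6 carries a formal positive charge, O9 a formal negative charge, S6 is double-bonded to C2, and C2 bears an isopropyl group and a hydrogen. Its partner on that side is an alkene whose double bond joins the methylene end C3 to C8. On the right-hand side of each reaction stands one molecule, a five-membered ring that runs through C2, S6, O9, C8 and C3, with no formal charge on any atom. Two bonds are new on that side in both members: C2-C3 forms between the sulfine carbon and the methylene end, and O9-C8 forms between the sulfine oxygen and the substituted alkene carbon. C2-S6 drops to a single bond, and so does C3-C8. One group separates the two members: a formyl group in the formyl member, a methyl group in the methyl member. This group stands on C8 on each side, an atom whose bonds change: on the left-hand side C8 belongs to the alkene double bond, and on the right-hand side it is a ring carbon bonded to O9 and C3.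

Which member has the lower, that is the more negative, reaction energy is said only for differences above 1.0 kcal/mol; the level B3LYP-D3(BJ)/def2-SVP and the gas phase are common to the four reaction energies; reactants and products keep the structures optimised at B3LYP-D3(BJ)/def2-SVP, where their harmonic frequencies are computed as well; a reaction energy is, for both members, the difference between the separate, relaxed molecules of the two sides, left-hand side subtracted from right-hand side; in the zero-point-corrected energy each molecule's electronic energy is raised by the zero-point energy of its harmonic vibrations.

The formyl member has a reaction energy of -42.8 kcal/mol in electronic energy, the methyl member one of -46.8 kcal/mol; the two differ by 4.0 kcal/mol, with the methyl member the lower.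

The reaction energies in the zero-point-corrected energy are -38.0 kcal/mol (the formyl member) and -41.6 kcal/mol (the methyl member): the methyl member is lower in reaction energy by 3.6 kcal/mol.

The difference, the methyl member's reaction energy less the formyl member's, is itself a reaction energy: that of a formal exchange, the methyl member's reaction run forwards and the formyl member's run backwards.

On going from electronic energy to the zero-point-corrected energy the reaction energy of the formyl member shifts by +4.8 kcal/mol, the one of the methyl member by +5.2 kcal/mol; that takes the difference from -4.0 kcal/mol to -3.6 kcal/mol: a change of 0.4 kcal/mol.

Within the class (480 counted pairs from 376 reactions), the median sizes are 4.8 kcal/mol for the shift of a reaction energy and 0.2 kcal/mol for the change of a difference; in eight pairs out of ten the change stays at 0.4 kcal/mol or less; for the 374 pairs that can be ranked in electronic energy, the ranking in the zero-point-corrected energy is the same in 360, reversed in none and too close to call in 14; this pair was itself counted.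

If a further pair from the class is to be judged, the difference in electronic energy serves as the estimate in the zero-point-corrected energy, to within 0.4 kcal/mol eight times out of ten; of the 374 ranked pairs the ranking survives in 360; one reaction energy alone shifts by 4.8 kcal/mol in the median, at least double the 0.2 kcal/mol of a difference; the accuracy of the harmonic treatment is not what these counts test.

This pair's own difference changes by 0.4 kcal/mol between the two settings, within the rule's 0.4 kcal/mol; in electronic energy as in the zero-point-corrected energy, the lower reaction energy belongs to the methyl member.

How often such an estimate holds was counted on some computed cases of the class; for further cases it may hold less often.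

Oxidised sulfur needs a larger basis than def2-SVP. On the same geometries the more reliable ωB97M-V/def2-TZVP gives electronic reaction energies of -34.0 kcal/mol for the formyl member and -38.3 kcal/mol for the methyl member.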